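The open-chain reactant `C/[C:5](=[N:6]\N)[C:7](=O)[NH:4]O` carries a compact set of groups around its reacting atoms. C5 bears a methyl group and is drawn with a double bond to N6, and N6 in turn carries a terminal amino group. C5 is also joined to the carbonyl carbon C7, whose other substituent is N4, a nitrogen that bears one hydrogen and a hydroxyl group. The product `C[C:5]1([NH:4]O)[C:7](=O)[N:6]1N` is a ring of three atoms, C5, N6 and C7, with the carbonyl oxygen still on C7 and the amino group still on N6. The hydroxylamino nitrogen N4 now stands on C5. Read from the two drawings, N4-C5 forms, C7-N6 forms and N4-C7 breaks, while C5-N6 drops to a single bond. The four reacting atoms N4, C5, N6 and C7 make up a ring of four atoms at the transition state.

From the structures alone, the forecaster reasoned that the amino group should make N6 a good nucleophile toward C7. It reasoned further that the hydroxyl group on N4 should let this nitrogen leave a carbon that is becoming tetrahedral. The forecaster expected ring closure to open the sequence, with the migration of N4 as a second stage through the same saddle point. The forecaster argued that the migration would be driven by the loosening of N4-C7, so that N4-C5 would close only at the very end. The forecaster judged that the small ring should lie high above the open chain, and it concluded that the transition state would therefore be late. For the barrier, the forecaster thought that cleaving an amide bond without any assistance would be costly.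

Two conventions are needed to follow the path: barriers are counted from the minimum at the reactant end of the path; unless something else is named they are given in electronic energy, in the gas phase, at B3LYP-D3(BJ)/def2-SVP. In addition, the bond orders are of Wiberg's kind, in the IAO basis and the charges are IAO charges.

A useful place to look is the middle of the stretch, where the positions of N4 relative to its old and its new carbon can be set side by side with the closing ring bond: 50% into the stretch of the path in which the bonds change, the electronic energy at B3LYP-D3(BJ)/def2-SVP in the gas phase stands at 86.3 kcal/mol above the minimum at the reactant end of the path; N4-C5 is 1.81 Å long (bond order 0.43), C7-N6 is 2.03 Å long (0.23), N4-C7 is 1.51 Å long (0.81). The location of the saddle point is the next question, and in the calculation the transition state comes at 61% of the stretch of the path in which the bonds change. On that position, the blind forecast that the transition state would be late does not hold: judged by how far the bond changes have come, the transition state is central. The comparison of the two forming bonds there is definite: at the transition state, N4-C5 is further along than C7-N6.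

What remains to be examined is the product end, where the attachment of N4 to C7 and the ring bond to N6 are the quantities of interest: 99% into the stretch of the path in which the bonds change, the electronic energy at B3LYP-D3(BJ)/def2-SVP in the gas phase stands at 62.9 kcal/mol above the minimum at the reactant end of the path; N4-C5 is 1.45 Å long (bond order 0.98), C7-N6 is 1.39 Å long (1.06), N4-C7 is 2.09 Å long (0.11).

How the three bond changes are distributed along the path is given by their midpoints. For the migrating nitrogen and its new carbon, N4-C5 reaches half of its change at 52% of the stretch of the path in which the bonds change; for its old bond, N4-C7 reaches half of its change at 65% of that stretch. For the ring bond, C7-N6 reaches half of its change at 68% of that stretch. The forecast that ring closure would open the sequence and that N4-C5 would close last does not hold: C7-N6 lags behind N4-C5. Regarding the sequence, the blind forecast that N4-C7 would change before N4-C5 along the path has the numbers leaning against it: they put N4-C5 ahead, though not by enough on every measure for a firm call. The forecast that the path would run in two stages does not hold: along the path the bonds change in one stage.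

The height of the saddle point comes out as a 91.1 kcal/mol barrier in electronic energy above the minimum at the reactant end of the path at B3LYP-D3(BJ)/def2-SVP in the gas phase. A single-point evaluation on the same geometries yields an 87.4 kcal/mol barrier in electronic energy above the minimum at the reactant end of the path at ωB97M-V/def2-TZVP//B3LYP-D3(BJ)/def2-SVP in the gas phase. As to the height, the blind forecast of 55.0 kcal/mol for the barrier in electronic energy above the minimum at the reactant end of the path at B3LYP-D3(BJ)/def2-SVP in the gas phase came out 36.1 kcal/mol too low.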